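On the left of `Clc1cccc([C:7]2=[CH:4][C@@H:5]([B:9]3OCCO3)[CH:6]=[CH:8]2)c1>>Clc1cccc([C:7]2=[CH:8][C@H:6]([B:9]3OCCO3)[CH:5]=[CH:4]2)c1`, C5 is the saturated carbon of a five-membered carbon ring. It bears one hydrogen and the boron atom B9, which closes a second five-membered ring with two oxygens and two carbons. The neighbours of C5 are C4 and C6, each a ring carbon with one hydrogen. C4 is double-bonded to C7, and C6 is double-bonded to C8. C7 carries the chlorophenyl group.

Which bonds change? B9-C5 breaks and B9-C6 forms. C5-C4 and C8-C7 rise to double bonds, while C6-C8 and C7-C4 drop to single bonds.

As drawn, from left to right, this step is a [1,5]-sigmatropic shift of a boryl group around a cyclopentadiene ring. The two sides of this step are mirror images of one molecule, which a drawing without stereo marks does not show: the step is degenerate.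

How high should the climb be, and how should the two ends compare? The forecaster reasoned that the two oxygens on B9 would donate lone pairs into the empty boron orbital and blunt its Lewis acidity. It reasoned that a transition state with boron bridging two carbons would suffer from that loss. The forecaster expected a further cost from flattening one ring carbon while the other pyramidalised. The forecaster reasoned that reactant and product were the same compound apart from the inverted stereocentre, so it expected no energy difference between them.

What height does the calculation reach? To set the terms, unless something else is named, an energy here is an electronic energy at ωB97M-V/def2-TZVP on geometries from B3LYP-D3(BJ)/def2-SVP in the gas phase and a barrier is counted from the reactant at its lowest located minimum. The saddle point stands at a 13.4 kcal/mol barrier above the reactant at its lowest located minimum, in electronic energy at ωB97M-V/def2-TZVP//B3LYP-D3(BJ)/def2-SVP in the gas phase. On the height of the climb: the blind forecast of 30.0 kcal/mol for the barrier in electronic energy above the reactant at its lowest located minimum at ωB97M-V/def2-TZVP//B3LYP-D3(BJ)/def2-SVP in the gas phase was 16.6 kcal/mol too high.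

How does that height read in other kinds of energy? Zero-point energy is the vibrational energy that a molecule keeps even at absolute zero. With that term included, the climb comes out as a 12.8 kcal/mol barrier above the reactant at its lowest located minimum, in electronic energy with zero-point energy at ωB97M-V/def2-TZVP//B3LYP-D3(BJ)/def2-SVP in the gas phase. Enthalpy is next, with a 12.3 kcal/mol barrier above the reactant at its lowest located minimum, in enthalpy at ωB97M-V/def2-TZVP//B3LYP-D3(BJ)/def2-SVP in the gas phase. Free energy brings a 14.4 kcal/mol barrier above the reactant at its lowest located minimum, in free energy (harmonic, 1 atm) at ωB97M-V/def2-TZVP//B3LYP-D3(BJ)/def2-SVP in the gas phase. Treating the low modes apart gives a 13.5 kcal/mol barrier above the reactant at its lowest located minimum, in free energy (low modes after Grimme, 1 atm) at ωB97M-V/def2-TZVP//B3LYP-D3(BJ)/def2-SVP in the gas phase. The other standard state gives a 14.4 kcal/mol barrier above the reactant at its lowest located minimum, in free energy (harmonic, 1 M) at ωB97M-V/def2-TZVP//B3LYP-D3(BJ)/def2-SVP in the gas phase. With the low modes treated apart, that standard state gives a 13.5 kcal/mol barrier above the reactant at its lowest located minimum, in free energy (low modes after Grimme, 1 M) at ωB97M-V/def2-TZVP//B3LYP-D3(BJ)/def2-SVP in the gas phase.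

And what do other levels give on the same geometries? With the saddle point and the minima on both sides kept as optimised at B3LYP-D3(BJ)/def2-SVP, the barrier in electronic energy above the reactant at its lowest located minimum in the gas phase comes to 13.4 kcal/mol at B3LYP-D3(BJ)/def2-SVP, 14.6 kcal/mol at B3LYP/6-31G(d), 14.3 kcal/mol at ωB97X-D/6-311+G(d,p) and 13.4 kcal/mol at ωB97M-V/def2-TZVP. Two of these levels deserve a line of their own. Set against B3LYP-D3(BJ)/def2-SVP, B3LYP/6-31G(d)//B3LYP-D3(BJ)/def2-SVP raises the barrier, counted from the reactant at its lowest located minimum, by 1.2 kcal/mol; both barriers are in electronic energy in the gas phase. Set against B3LYP-D3(BJ)/def2-SVP, ωB97X-D/6-311+G(d,p)//B3LYP-D3(BJ)/def2-SVP moves the barrier, counted from the reactant at its lowest located minimum, by 0.9 kcal/mol: the two values count as about the same; both barriers are in electronic energy in the gas phase.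

Where does the step lead? The path has a reaction energy of 0.2 kcal/mol between the minima at the two ends of the path, in electronic energy at ωB97M-V/def2-TZVP//B3LYP-D3(BJ)/def2-SVP in the gas phase. The geometry's own level gives a reaction energy of 0.1 kcal/mol between the minima at the two ends of the path, in electronic energy at B3LYP-D3(BJ)/def2-SVP in the gas phase. The calculation also shows a reaction energy of 0.0 kcal/mol between the reactant and the product, each at its lowest located minimum, in electronic energy at ωB97M-V/def2-TZVP//B3LYP-D3(BJ)/def2-SVP in the gas phase. The blind forecast of 0.0 kcal/mol for the reaction energy in electronic energy between the reactant and the product, each at its lowest located minimum at ωB97M-V/def2-TZVP//B3LYP-D3(BJ)/def2-SVP in the gas phase was exactly right, which counts as a hit.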